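On seeing the structures, the forecaster thought of a cycloaddition in which both new bonds would close within a single transition state. What is there to see? Partner A is `C[N-:5][N+:2]#[C:6]C(F)(F)F`, which bears N2, N5 and C6, and partner B is `[CH2:9]=[CH:4]C(=O)NC`, which bears C4 and C9. Drawn out with labels, the step is `C[N-:5][N+:2]#[C:6]C(F)(F)F.CNC(=O)[CH:4]=[CH2:9]>>CNC(=O)[C@@H:4]1[N:5](C)[N:2]=[C:6](C(F)(F)F)[CH2:9]1`. In partner A the chain runs from N5, which bears a methyl group and a formal negative charge, through N2, which bears the formal positive charge, to C6, which bears the trifluoromethyl group. In partner B the methylene end is C9, and C4 bears the amide group. C6-C9 forms and N5-C4 forms, so the product has a five-membered ring.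

Which end would close sooner? The forecaster reasoned that the trifluoromethyl group would make C6 the reactive end of its partner. It thought that the methyl group would leave N5 nucleophilic but encumbered. On the alkene, the forecaster pictured C9 as the open site that would carry the greater share of the frontier density. The forecaster concluded that the carbon-carbon contact should be the shorter one at the saddle point, and that the nitrogen-carbon contact should be noticeably longer.

How high would the climb be? The forecaster argued that a dipole of this kind should react readily. It reasoned that the trifluoromethyl group would weaken the dipole's ability to donate toward the acrylamide, and that some conjugation between amide and alkene would have to be given up. The forecaster judged that the barrier should therefore stand somewhat above the lowest values for such dipoles. With both contacts still long and the ring unclosed, the forecaster expected an early transition state.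

What has to be known before anything else? Whether there is an intermediate at all. In the calculation, the path runs in one stage. The reacting atoms form a ring of five atoms at the saddle point, with the amide carbonyl group s-trans to the reacting C9-C4 double bond.

Next, the distances. The optimised saddle point has C6-C9 at 2.35 Å at the transition state. The forecast of 2.20 Å for C6-C9 is 0.15 Å shorter than the calculated value and counts as a hit. For scale, the same pair of atoms ends as C6-C9 at 1.51 Å at the product end of the path. What of the other contact? The same geometry shows N5-C4 at 2.49 Å at the transition state. On the nitrogen end, the forecast of 2.55 Å for N5-C4 is 0.06 Å longer than the calculated value and counts as a hit. This bond finishes as N5-C4 at 1.47 Å at the product end of the path.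

A distance says nothing yet about how much bonding there is. For that a definition is needed: bond orders are Wiberg bond orders in the IAO basis and charges are IAO charges, at B3LYP-D3(BJ)/def2-SVP. By that count, C6-C9 has covered 23% of the way to its product bond order at the transition state, and N5-C4 has covered 16% of the way to its product bond order. The bonds inside the partners can be asked the same thing: the analysis finds a C9-C4 bond order of 1.68 and a C6-N2 bond order of 1.99. How evenly do the changes run? The answer is a synchronicity of 0.82 at the transition state. Has charge passed between the partners? Computed at the saddle point, partner A has given up 0.04 e of charge at the transition state. Pooling the new bonds, on average the two forming bonds stand at 20% of their change in bond order at the transition state. As to where on the path the saddle point stands, the blind forecast that the transition state would be early holds: this is an early transition state.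

Only the energies remain, and they need a convention: energies are given in electronic energy at M06-2X/def2-TZVP//B3LYP-D3(BJ)/def2-SVP in the gas phase, unless something else is named, and a barrier is counted from the separated molecules. What does closing the ring give back? The calculation finds a -72.9 kcal/mol reaction energy in electronic energy between the separate, relaxed molecules of the two sides at M06-2X/def2-TZVP//B3LYP-D3(BJ)/def2-SVP in the gas phase. How much does the choice of method matter for the height? On the one geometry, the barrier in electronic energy above the separated molecules in the gas phase, always with the saddle point and the minima on both sides as optimised at B3LYP-D3(BJ)/def2-SVP, comes to -2.4 kcal/mol at B3LYP-D3(BJ)/def2-SVP, 2.0 kcal/mol at M06-2X/6-311+G(d,p), -2.4 kcal/mol at PBE0-D3(BJ)/def2-SVP, 2.3 kcal/mol at ωB97X-D/6-311+G(d,p) and 3.9 kcal/mol at M06-2X/def2-TZVP. The blind forecast of 11.0 kcal/mol for the barrier in electronic energy above the separated molecules at M06-2X/def2-TZVP//B3LYP-D3(BJ)/def2-SVP in the gas phase lies 7.1 kcal/mol over the calculated value.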